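The bonds to be made and broken are read from the drawing `C/[CH:7]=[CH:6]/[CH:5]=[CH2:9].COC[C:1](C)=[S:8]>>COC[C@@:1]1(C)[C@@H:7](C)[CH:6]=[CH:5][CH2:9][S:8]1`. The step drawn here, read from left to right, is a hetero-Diels-Alder reaction of a diene with a thiocarbonyl compound. C7-C1 and C9-S8 are the two new bonds. The first molecule on the left is a five-carbon diene: C9 is its terminal methylene, doubly bonded to C5; C5 is singly bonded to C6; C6 is doubly bonded to C7, a double bond drawn trans; and C7 carries a methyl group. The second molecule is the thiocarbonyl compound, in which C1 is doubly bonded to S8 and carries a methyl group and a methoxymethyl group. On the product side stands one molecule, a ring of six atoms, S8, C1, C7, C6, C5 and C9, with sulfur as its one heteroatom. No pair of atoms bonded on the left is parted on the right. C1-S8 drops to a single bond, C7-C6 drops to a single bond and C5-C9 drops to a single bond, while C6-C5 rises to a double bond, the one double bond of the ring. C1 and C7, now neighbours, are both stereocentres, each drawn with a defined configuration, and C9 is a methylene between C5 and S8.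

Each reaction energy is taken between the separate, relaxed molecules of the two sides; the comparison is of electronic energies in the gas phase; one set of geometries, optimised at B3LYP-D3(BJ)/def2-SVP, serves both levels. From B3LYP-D3(BJ)/def2-SVP to ωB97M-V/def2-TZVP this step's reaction energy goes from -36.7 kcal/mol to -39.6 kcal/mol; the shift is -2.9 kcal/mol. For this class (160 counted steps), the median shift is -3.8 kcal/mol and eight of ten fall between -5.9 kcal/mol and -1.6 kcal/mol; this step is not among those counted; it lies inside that span. On a further step of the class, the estimate of the reaction energy at ωB97M-V/def2-TZVP is the value at B3LYP-D3(BJ)/def2-SVP less 3.8 kcal/mol, with a margin of 2.2 kcal/mol, as far as that span reaches from the median; the margin tells how well the one level can stand in for the other in this class, not how accurate either is; in this class the margin exceeds half of the median shift (2.2 kcal/mol against 3.8 kcal/mol): eight of ten counted steps shift the same way, by anything from -5.9 kcal/mol to -1.6 kcal/mol, so the rule gives the direction rather than the size. Worked on this step, -36.7 kcal/mol less 3.8 kcal/mol makes -40.5 kcal/mol, against -39.6 kcal/mol at ωB97M-V/def2-TZVP, a gap of 0.9 kcal/mol, inside the margin; taken over unchanged, the value at B3LYP-D3(BJ)/def2-SVP would lie 2.9 kcal/mol from the one at ωB97M-V/def2-TZVP.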